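`C[C:2]1(C)[O:7][CH:4]=[C:3]1C#N`

I compare two rings that differ in one thing: the group on C3 is a cyano group in one and a propanoyl group in the other, and every other atom stays as it is. The cyano member opens like this: `C[C:2]1(C)[O:7][CH:4]=[C:3]1C#N>>C[C:2](C)=[C:3](C#N)[CH:4]=[O:7]`. The propanoyl member does the same: `CCC(=O)[C:3]1=[CH:4][O:7][C:2]1(C)C>>CCC(=O)[C:3]([CH:4]=[O:7])=[C:2](C)C`.

I read the drawings before I look at any energy. Both starting materials are four-membered rings holding one oxygen and a carbon-carbon double bond, and the carbon on the far side of the oxygen carries two methyl groups. In each, O7-C2 breaks and the ring opens. C3-C2 rises to a double bond, O7-C4 rises to a double bond, and C4-C3 drops to a single bond. C4 ends up as an aldehyde carbon in both products.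

The varied group stands one atom away from the breaking bond: it sits on C3, and C3 is bonded to C2. C3 loses no bond and gains no new partner, yet its bonds to both neighbours change in the drawing.

That leaves practical questions. Does swapping the group on C3 move the barrier to opening, and in which direction? How long is the breaking bond at the top of the path in each member? Do the two atoms of that bond carry different charges? Where along the path does each top sit, and how far down does each step end?

For the numbers that now come, energies are given in electronic energy at ωB97M-V/def2-TZVP//B3LYP-D3(BJ)/def2-SVP in the gas phase, unless something else is named, and a barrier is counted from the reactant at its lowest located minimum. In the calculation, going from the propanoyl member to the cyano member raises the barrier in electronic energy above the reactant at its lowest located minimum at ωB97M-V/def2-TZVP//B3LYP-D3(BJ)/def2-SVP in the gas phase by 1.8 kcal/mol, from 23.5 kcal/mol to 25.3 kcal/mol.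

Now to the top of the path in each member. Bond orders are Wiberg bond orders in the IAO basis and charges are IAO charges, at B3LYP-D3(BJ)/def2-SVP. The one bond drawn as breaking comes up for inspection here. The cyano member has O7-C2 measuring 2.10 Å at the transition state of the cyano member, and the propanoyl member has O7-C2 measuring 2.13 Å at the transition state of the propanoyl member.

Next I check the two ends of that bond for charge. The two members are about the same in the charge on O7 and the charge on C2, all at the transition state.

On the position of each top along the path, the transition state of the cyano member is central, and the transition state of the propanoyl member is late.

As for where each step ends, the reaction energy in electronic energy between the reactant and the product, each at its lowest located minimum at ωB97M-V/def2-TZVP//B3LYP-D3(BJ)/def2-SVP in the gas phase for the cyano member, -19.4 kcal/mol, is lower than that for the propanoyl member, -12.9 kcal/mol.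

Last comes the pair of barriers from the method behind the geometries: the barrier in electronic energy above the reactant at its lowest located minimum at B3LYP-D3(BJ)/def2-SVP in the gas phase for the propanoyl member, 19.7 kcal/mol, is lower than that for the cyano member, 22.4 kcal/mol.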